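The forecaster could see the drawn structures and which bonds change; it could see no number of the calculation. The step as drawn is `CCOc1ccccc1[C:10]1=[CH:3][C:8](=[O:9])[C:1](=[O:7])[O:4]1>>CCOc1ccccc1[C:10]([CH:3]=[C:8]=[O:9])=[O:4].[C-:1]#[O+:7]`. As drawn, from left to right, this step is a loss of carbon monoxide from a furan-2,3-dione to an alpha-oxoketene. The reactant `CCOc1ccccc1[C:10]1=[CH:3][C:8](=[O:9])[C:1](=[O:7])[O:4]1` is a five-membered ring of four carbons and one oxygen, with an ethoxyphenyl group on one ring carbon. Two neighbouring ring carbons each carry a carbonyl oxygen. The labels make this exact. C10 bears the aryl group and is double-bonded to C3. C3 is joined to C8, which carries O9. C8 is joined to C1, which carries O7. C1 is joined to O4, and O4 links back to C10. Two bonds break: O4-C1 and C1-C8. C1 thus leaves with O7 as carbon monoxide, and C1-O7 rises to a triple bond. In the remaining chain, O4-C10 rises to a double bond. C8-C3 gains double-bond character. C3-C10 drops to a single bond.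

The forecaster reasoned that the two breaking bonds were different in character. It thought of O4-C1 as the acyl-oxygen bond of a lactone with its oxygen conjugated toward C10 and the aryl ring. Stretching that bond should let O4 develop carbonyl character toward C10. The ethoxyphenyl group should help to stabilise the emerging ketone. Therefore the forecaster expected O4-C1 to be well on the way to breaking at the transition state. C1-C8 was thought to be weakened by the repulsion of two adjacent carbonyl groups. The forecaster reasoned that the cleavage of this bond would finally free carbon monoxide. So C1-C8 should lag and should be stretched less than O4-C1 at the transition state. The forecaster judged the driving force to be strong, with carbon monoxide and a conjugated ketene as products. It reasoned from this to a figure for the barrier. The forecaster pictured the transition state midway between reactant and product.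

Energy is the first question. The level is B3LYP-D3(BJ)/def2-SVP in the gas phase and the energies are given in electronic energy, unless something else is named; a barrier is counted from the reactant at its lowest located minimum. For the two sides of the equation the calculation gives a 24.4 kcal/mol reaction energy in electronic energy between the separate, relaxed molecules of the two sides at B3LYP-D3(BJ)/def2-SVP in the gas phase. In electronic energy at this level, the forecast of a strong driving force does not hold: the step is uphill. The path has a single stage. How high is the saddle point above the reactant? One answer is a barrier in electronic energy above the reactant at its lowest located minimum at M06-2X/def2-TZVP//B3LYP-D3(BJ)/def2-SVP in the gas phase that comes to 32.3 kcal/mol. Another is a barrier in electronic energy above the reactant at its lowest located minimum at PBE0-D3(BJ)/def2-TZVP//B3LYP-D3(BJ)/def2-SVP in the gas phase that comes to 35.2 kcal/mol. A third is a barrier in electronic energy above the reactant at its lowest located minimum at ωB97X-D/def2-SVP//B3LYP-D3(BJ)/def2-SVP in the gas phase that comes to 35.5 kcal/mol. The remaining figure is a barrier in electronic energy above the reactant at its lowest located minimum at B3LYP-D3(BJ)/def2-SVP in the gas phase that comes to 30.9 kcal/mol. The blind forecast of 28.0 kcal/mol for the barrier in electronic energy above the reactant at its lowest located minimum at B3LYP-D3(BJ)/def2-SVP in the gas phase lies 2.9 kcal/mol under the calculated value.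

The medium is the next question. Toluene comes first: going from the gas phase to a conductor-like polarizable continuum model of toluene at B3LYP-D3(BJ)/def2-SVP, in electronic energy, raises the barrier, counted from the reactant at its lowest located minimum, by 2.0 kcal/mol, and going from the gas phase to the SMD (solvation model based on density) continuum model of toluene at B3LYP-D3(BJ)/def2-SVP, in electronic energy, raises the barrier, counted from the reactant at its lowest located minimum, by 3.1 kcal/mol. Acetonitrile comes next: going from the gas phase to a conductor-like polarizable continuum model of acetonitrile at B3LYP-D3(BJ)/def2-SVP, in electronic energy, raises the barrier, counted from the reactant at its lowest located minimum, by 3.7 kcal/mol, and going from the gas phase to the SMD (solvation model based on density) continuum model of acetonitrile at B3LYP-D3(BJ)/def2-SVP, in electronic energy, raises the barrier, counted from the reactant at its lowest located minimum, by 4.8 kcal/mol.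

The geometry of the ring opening can now be taken bond by bond, beginning with the carbon-oxygen bond. The optimised structure has an O4-C1 distance of 1.39 Å at the reactant end of the path. The path then takes this bond to an O4-C1 distance of 2.05 Å at the transition state. The forecast of 2.00 Å for O4-C1 is 0.05 Å shorter than the calculated value and counts as a hit. The bond between the two carbonyl carbons is the other one to break. Its starting point is a C1-C8 distance of 1.56 Å at the reactant end of the path, and the path takes it to a C1-C8 distance of 2.09 Å at the transition state. The forecast of 1.75 Å for C1-C8 is 0.34 Å shorter than the calculated value.

Bond orders are the next measure. By bond order is meant the Wiberg bond order in the IAO basis, by charge the IAO charge. The bond order of O4-C1 at the transition state, 0.26, is smaller than that of C1-C8, 0.35. For the chain of atoms that remains, the calculation has a bond order of 1.53 for O4-C10 at the transition state, a bond order of 1.45 for C8-C3 and a bond order of 1.21 for C3-C10. The two carbonyl groups show a bond order of 2.38 for C1-O7 and a bond order of 1.95 for C8-O9. Charges on the three atoms of the breaking bonds come next. The ring oxygen carries -0.32 e on O4 at the reactant end of the path and -0.43 e on O4 at the transition state. The carbon that leaves has 0.47 e on C1 at the reactant end of the path and 0.26 e on C1 at the transition state. The ketene carbon has 0.29 e on C8 at the reactant end of the path and 0.42 e on C8 at the transition state.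

How far have the two breaking bonds come? O4-C1 has covered 75% of the way to its product bond order, and C1-C8 has covered 60% of the way to its product bond order. On average the two breaking bonds stand at 68% of their change in bond order. The blind forecast that the transition state would be central does not hold: this is a late transition state. On the same geometries the more reliable ωB97M-V/def2-TZVP gives this step a barrier of 30.9 kcal/mol and a reaction energy of +16.6 kcal/mol.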